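`C[C:8]1=[C:7](c2cc(F)cc(F)c2)[O:5][C:10](=[O:6])[C:4]1=[O:9]`

Start with what hangs on the ring. C8 carries a methyl group, and its double-bond partner C7 carries a difluorophenyl group and the ring oxygen O5. O5 is bonded to C10, a carbonyl carbon with O6, and C10 is bonded to C4, a second carbonyl carbon with O9, which is bonded to C8. The ring has five atoms, one of them oxygen. The change as drawn is `C[C:8]1=[C:7](c2cc(F)cc(F)c2)[O:5][C:10](=[O:6])[C:4]1=[O:9]>>C[C:8]([C:7](c1cc(F)cc(F)c1)=[O:5])=[C:4]=[O:9].[C-:10]#[O+:6]`. The step drawn here, read from left to right, is a loss of carbon monoxide from a furan-2,3-dione to an alpha-oxoketene.

Reading across the arrow, O5-C10 breaks and C10-C4 breaks, so C10 leaves with O6 as carbon monoxide. O5-C7 rises to a double bond, C4-C8 rises to a double bond, C10-O6 rises to a triple bond, and C8-C7 drops to a single bond.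

How high is the barrier to all that? And when I quote a barrier, which number am I quoting: the bare electronic one, or one with thermal terms on it, and counted from where?

To keep the count straight, the level is ωB97M-V/def2-TZVP//B3LYP-D3(BJ)/def2-SVP in the gas phase and the energies are given in electronic energy, unless something else is named; a barrier is counted from the reactant at its lowest located minimum. The calculation gives a barrier of 32.6 kcal/mol in electronic energy above the reactant at its lowest located minimum at ωB97M-V/def2-TZVP//B3LYP-D3(BJ)/def2-SVP in the gas phase. Zero-point energy brings us to a barrier of 29.7 kcal/mol in electronic energy with zero-point energy above the reactant at its lowest located minimum at ωB97M-V/def2-TZVP//B3LYP-D3(BJ)/def2-SVP in the gas phase. Enthalpy is the next stop, with a barrier of 30.5 kcal/mol in enthalpy above the reactant at its lowest located minimum at ωB97M-V/def2-TZVP//B3LYP-D3(BJ)/def2-SVP in the gas phase.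

The free energy of activation is the free-energy difference between the saddle point and the starting point of the count, the quantity that enters the rate of a step. With every mode treated as harmonic, the computed value is a barrier of 28.5 kcal/mol in free energy (harmonic, 1 atm) above the reactant at its lowest located minimum at ωB97M-V/def2-TZVP//B3LYP-D3(BJ)/def2-SVP in the gas phase. The Grimme treatment of the low modes yields a barrier of 28.9 kcal/mol in free energy (low modes after Grimme, 1 atm) above the reactant at its lowest located minimum at ωB97M-V/def2-TZVP//B3LYP-D3(BJ)/def2-SVP in the gas phase. The standard state comes last, and the harmonic treatment then has a barrier of 28.5 kcal/mol in free energy (harmonic, 1 M) above the reactant at its lowest located minimum at ωB97M-V/def2-TZVP//B3LYP-D3(BJ)/def2-SVP in the gas phase. Its counterpart is a barrier of 28.9 kcal/mol in free energy (low modes after Grimme, 1 M) above the reactant at its lowest located minimum at ωB97M-V/def2-TZVP//B3LYP-D3(BJ)/def2-SVP in the gas phase.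

From where is all this counted? So far every barrier has started from the same zero, the one named above. The path offers a second starting point, and from it the climb comes out as a barrier of 32.6 kcal/mol in electronic energy above the minimum at the reactant end of the path at ωB97M-V/def2-TZVP//B3LYP-D3(BJ)/def2-SVP in the gas phase.

Where does the step lead?

The step shows a reaction energy of 24.8 kcal/mol in electronic energy between the minima at the two ends of the path at B3LYP-D3(BJ)/def2-SVP in the gas phase.

The calculation also holds a reaction energy of 16.6 kcal/mol in electronic energy between the minima at the two ends of the path at ωB97M-V/def2-TZVP//B3LYP-D3(BJ)/def2-SVP in the gas phase.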